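The groups on and next to the reacting atoms can be read off the reaction as drawn, `CC(=O)N(C)[C:1]1=[C:8](C(F)(F)F)[C@@H:3]2CC[C@H:7]1[C:4]2=[O:5]>>CC(=O)N(C)[C:1]1=[CH:7]CC[CH:3]=[C:8]1C(F)(F)F.[C-:4]#[O+:5]`. As drawn, from left to right, this step is a cheletropic loss of carbon monoxide from a cyclic ketone to a diene. The reactant is a bridged bicyclic ketone. Its six-membered carbocycle runs through C1, C8, C3, two methylene groups and C7. The carbonyl carbon C4 spans C3 and C7 as a one-atom bridge, and each of the two five-membered rings of the bicycle contains C3, C4 and C7. C3 and C7 are the bridgeheads: each bears one hydrogen and one of the two methylene groups. C3 is also bonded to C8, and C7 to C1. The double bond C8-C1 carries both substituents of the ring. On C1 sits an amide nitrogen, which also bears a methyl group and an acetyl group; on C8 sits a trifluoromethyl group. C4 bears nothing beyond O5 and its two bonds to the bridgeheads. Those two bonds, C3-C4 and C7-C4, are the two that break, and no bond forms between atoms previously unbonded. C4 and O5 depart as carbon monoxide, `[C-:4]#[O+:5]`, where C4-O5 rises to a triple bond as drawn. In the ring, C3-C8 rises to a double bond, C1-C7 rises to a double bond, and C8-C1 drops to a single bond. The diene `CC(=O)N(C)[C:1]1=[CH:7]CC[CH:3]=[C:8]1C(F)(F)F` is the six-membered ring stripped of its bridge, with its two new double bonds joined through C8-C1. Gas phase, electronic energies, barriers from the reactant at its lowest located minimum; the geometries come from B3LYP-D3(BJ)/def2-SVP. +2.3 kcal/mol: by so much this step's barrier moves from M06-2X/def2-TZVP, 38.1 kcal/mol, to ωB97M-V/def2-TZVP, 40.4 kcal/mol. Among the 378 steps of its class computed alike the median move is +2.4 kcal/mol; between +2.0 kcal/mol and +2.7 kcal/mol lie eight of ten: this step lies inside that span. For a next step of this class computed alike: add the class's median to the barrier at M06-2X/def2-TZVP and allow for 0.4 kcal/mol: so near the sum came to the barrier at ωB97M-V/def2-TZVP in eight of ten or more of these steps. For this step the sum is 40.5 kcal/mol and the barrier at ωB97M-V/def2-TZVP 40.4 kcal/mol: 0.1 kcal/mol apart, within the allowance.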